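The forecaster had the structures and the list of bonds that change, and it saw nothing of the energies or geometries of the calculation. On the page stands `C1CC1[C@@H](C[C@@]([NH+:9]1CCCC1)([O-:7])OCC(F)(F)F)c1ccc(s1)OCc1cc(-c2c(C)cccc2C)ccc1.c1c[nH:2][c:8](=[O:10])cc1>>c1c(-c2c(cccc2C)C)cccc1COc1ccc(s1)[C@H](C[C@]([OH:7])([N:9]1CCCC1)OCC(F)(F)F)C1CC1.[c:8]1([OH:10])[n:2]cccc1`. The drawing shows a proton relay via 2-pyridone which converts a zwitterionic tetrahedral adduct into the neutral one.

On the left, N9 carries H9 and a positive charge, O7 carries a negative charge, and both sit on one carbon. In the pyridone, N2 carries H2 and C8 carries O10. On the right, O7 bears the former H2 and O10 bears the former H9. The bonds O7-H2 and H9-O10 form, and N9-H9 and N2-H2 break.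

The forecaster reasoned that the charge-separated adduct had nothing to stabilise it in the gas phase, and it concluded that neutralising the adduct should pay off strongly. The forecaster thought O7 would be a powerful base and the ammonium on N9 a good acid. The forecaster pictured the pyridone lying on the adduct through two strong contacts, ready for transfer. The forecaster argued that little motion beyond the shift of the two protons would be needed. It expected zero-point loss in the stretched bonds to bring the free energy barrier down further. It reasoned that the short, strong contact should put H2 near the midpoint between N2 and O7. It expected H2 to lie slightly nearer N2.

Now the calculation. A neural network potential named OrbMol v2 supplied energies and coordinates. Gas-phase free energy (298 K and 1 atm, low modes after Grimme) is meant, counted from the path's first minimum; at the start of the path the molecules lie together as a single complex.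

For this step the computation returns a 1.3 kcal/mol barrier. The blind forecast of 3.0 kcal/mol for the barrier came out 1.7 kcal/mol too high. The balance of the step stands at a reaction energy of -1.4 kcal/mol between the two end minima, with the products together as one complex. At this level, and between these two complexes, the step pays off less than the forecaster expected. One arrangement and conformer of the partners was followed, and a lower one may exist.

On to the geometry. Take H9, the proton on N9. The substrate has N9-H9 measuring 1.05 Å at the start of the path. Next comes an N9-H9 distance of 1.11 Å at the transition state, beside an H9-O10 distance of 1.43 Å in the transition state. The product side has H9-O10 at 1.00 Å at the end of the path.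

The bond orders are of Wiberg's kind, from GFN2-xTB. For H9 the two bonds show N9-H9 with a bond order of 0.66 at the saddle and H9-O10 with a bond order of 0.23. In the pyridone ring the carbon-oxygen bond shows O10-C8 with a bond order of 1.36. For H2 the two bonds show N2-H2 with a bond order of 0.35 and O7-H2 with a bond order of 0.51.

Now the lengths around H2, the proton on N2. The pyridone has an N2-H2 length of 1.05 Å in the path's first minimum. Next comes an N2-H2 distance of 1.36 Å at the saddle point. The guess of 1.22 Å for N2-H2 ended up 0.14 Å too short. On the oxygen side of this proton, the product has O7-H2 of length 1.00 Å in the path's last minimum. Against that stands an O7-H2 distance of 1.14 Å at the transition state. The forecast of 1.30 Å for O7-H2 lay 0.16 Å too long. The potential aims to copy ωB97M-V in def2-TZVPD. The energy of the saddle point was lowered by three tenths of a kcal/mol, a shift fitted to DFT on similar steps.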